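I start with the drawing: `COC(=O)[N:5]=[N+:9]=[N-:7].CC(=O)N[CH:3]=[CH2:2]>>COC(=O)[N:5]1[N:9]=[N:7][CH2:2][C@H:3]1NC(C)=O`. N5 carries the methyl ester group through its carbonyl carbon. N9 is the central nitrogen of the azide, and N7 is its bare end. On the other partner, C3 carries the nitrogen of the acetyl amide, and C2 is a plain methylene end. I read the product next. N5-C3 forms and N7-C2 forms, so two bonds form and a ring of five atoms closes. N5-N9 drops to a single bond, and C3-C2 drops to a single bond.

As drawn, from left to right, this step is a 1,3-dipolar cycloaddition of an azide to an alkene.

The forecaster reasoned that the lone pair on the amide nitrogen would push density onto C2. It reasoned that the ester group would draw density out of the azide, which would make N7 the electrophilic end. A pairing of C2 with N7 should then give a barrier lower than an unactivated pair would. It still expected a price, since both reactants would lose conjugation and both fragments would have to distort. The forecaster expected the trade of two pi bonds for two sigma bonds to be strongly downhill. It expected the lost conjugation and the partly saturated ring to temper that slightly.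

Now I need an energy. Unless something else is named, an energy here is an electronic energy at ωB97M-V/def2-TZVP on geometries from B3LYP-D3(BJ)/def2-SVP in the gas phase and a barrier is counted from the separated molecules. I keep the geometries and go through the levels. With the saddle point and the minima on both sides kept as optimised at B3LYP-D3(BJ)/def2-SVP, the barrier in electronic energy above the separated molecules in the gas phase comes to 11.9 kcal/mol at B3LYP-D3(BJ)/def2-SVP, 17.8 kcal/mol at B3LYP/6-31G(d), 9.8 kcal/mol at B3LYP-D3(BJ)/6-31G(d), 12.8 kcal/mol at PBE0-D3(BJ)/def2-SVP and 19.9 kcal/mol at ωB97M-V/def2-TZVP.

On the height of the saddle point, the blind forecast of 17.0 kcal/mol for the barrier in electronic energy above the separated molecules at ωB97M-V/def2-TZVP//B3LYP-D3(BJ)/def2-SVP in the gas phase lies 2.9 kcal/mol under the calculated value.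

I take the levels one at a time now, against the level of the geometry. With B3LYP-D3(BJ)/def2-SVP as the reference, B3LYP/6-31G(d)//B3LYP-D3(BJ)/def2-SVP gives a barrier, counted from the separated molecules, that is 5.9 kcal/mol higher, in electronic energy in the gas phase. Next in line, with B3LYP-D3(BJ)/def2-SVP as the reference, B3LYP-D3(BJ)/6-31G(d)//B3LYP-D3(BJ)/def2-SVP gives a barrier, counted from the separated molecules, that is 2.1 kcal/mol lower, in electronic energy in the gas phase. The third comparison is this one: with B3LYP-D3(BJ)/def2-SVP as the reference, PBE0-D3(BJ)/def2-SVP//B3LYP-D3(BJ)/def2-SVP moves the barrier, counted from the separated molecules, by no more than 0.9 kcal/mol, in electronic energy in the gas phase: the two values count as about the same.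

I change the medium next. Two continuum models of one solvent come up. At B3LYP-D3(BJ)/def2-SVP, in electronic energy, a conductor-like polarizable continuum model of acetonitrile in place of the gas phase raises the barrier, counted from the separated molecules, by 3.3 kcal/mol. With the second model of that solvent, at B3LYP-D3(BJ)/def2-SVP, in electronic energy, the SMD (solvation model based on density) continuum model of acetonitrile in place of the gas phase raises the barrier, counted from the separated molecules, by 1.7 kcal/mol.

Now the other solvent. At B3LYP-D3(BJ)/def2-SVP, in electronic energy, a conductor-like polarizable continuum model of toluene in place of the gas phase raises the barrier, counted from the separated molecules, by 1.8 kcal/mol. With its second model, at B3LYP-D3(BJ)/def2-SVP, in electronic energy, the SMD (solvation model based on density) continuum model of toluene in place of the gas phase moves the barrier, counted from the separated molecules, by 0.5 kcal/mol: the two values count as about the same.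

I follow the step to its end. The path closes with a -18.2 kcal/mol reaction energy at B3LYP-D3(BJ)/def2-SVP in the gas phase, in electronic energy, between the minima at the two ends of the path. The same path also carries a -25.0 kcal/mol reaction energy at ωB97M-V/def2-TZVP//B3LYP-D3(BJ)/def2-SVP in the gas phase, in electronic energy, between the minima at the two ends of the path. The two sides as separate molecules give a -30.5 kcal/mol reaction energy at ωB97M-V/def2-TZVP//B3LYP-D3(BJ)/def2-SVP in the gas phase, in electronic energy, between the separate, relaxed molecules of the two sides. The blind forecast of -30.0 kcal/mol for the reaction energy in electronic energy between the separate, relaxed molecules of the two sides at ωB97M-V/def2-TZVP//B3LYP-D3(BJ)/def2-SVP in the gas phase lies 0.5 kcal/mol over the calculated value and counts as a hit.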